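On seeing `CC1=CCC[C@H]1O` drawn beside `C=C1C=CC[C@H]1O` and `[H][H]`, the forecaster thought of a cyclic loss of dihydrogen across an allylic unit. The labelled reaction is `O[C@@H]1C[CH2:8][CH:2]=[C:4]1[CH3:3]>>O[C@@H]1C[CH:8]=[CH:2][C:4]1=[CH2:3].[H][H]`. H3 is a hydrogen of the methyl carbon C3, and H8 is a hydrogen of the ring carbon C8. C3-H3 breaks, C8-H8 breaks, and H3-H8 forms. In the drawn structures C3-C4 rises to a double bond, C4-C2 drops to a single bond, and C2-C8 rises to a double bond. The carbon that bears the hydroxyl group is bonded to C4 and takes no part in these changes.

The forecaster reasoned that the step should cost energy, since one double bond would be traded for a conjugated diene and a hydrogen molecule. It reasoned that conjugation would give back only a small part of that cost. From this the forecaster concluded that the transition state should lie late and would look like the diene with an almost complete hydrogen molecule. The forecaster argued that two strong bonds from carbon to hydrogen would have to be stretched while the bond between the two hydrogens would still lack its full strength. The barrier was therefore expected to be very high for a thermal reaction. For the geometry, the forecaster pictured the bond from the methyl carbon to its leaving hydrogen as stretched well beyond its normal length. The distance between the two hydrogens was expected to be already close to its final value.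

The geometry comes next. At the saddle point the reacting atoms form a ring of six atoms. The stretch of the methyl bond starts from a C3-H3 distance of 1.10 Å at the reactant end of the path, and the optimised saddle point has a C3-H3 distance of 1.50 Å at the transition state. For this bond, the forecast of 1.48 Å for C3-H3 came out 0.02 Å too short, which counts as a hit. Its partner on the ring side is set against it: C3-H3 at the transition state, 1.50 Å, and C8-H8, 1.52 Å, are about the same. Between the two leaving hydrogens the computed structure has an H3-H8 distance of 1.09 Å at the transition state, to be read against an H3-H8 distance of 0.76 Å at the product end of the path. The blind forecast of 0.98 Å for H3-H8 at the transition state came out 0.11 Å too short, which counts as a hit. Even so, this distance lies further from its final value than the forecaster expected.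

How far have the bonds come at this point? In what follows, the charges are IAO charges and the bond orders are of Wiberg's kind, in the IAO basis, at B3LYP-D3(BJ)/def2-SVP. For the two bonds to carbon, C3-H3 has covered 50% of the way to its product bond order at the transition state, and C8-H8 has covered 52% of the way to its product bond order. For the new bond, H3-H8 has covered 42% of the way to its product bond order. Over all three, the three forming and breaking bonds have made 48% of their change in bond order on average. The carbon chain of the ring has C3-C4 with a bond order of 1.40, C4-C2 with a bond order of 1.42 and C2-C8 with a bond order of 1.39. On the place of the saddle point along the path, the blind forecast that the transition state would be late does not hold: the transition state is central.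

The energies remain. As a convention, what follows is electronic energy at M06-2X/def2-TZVP on geometries from B3LYP-D3(BJ)/def2-SVP in the gas phase wherever nothing else is named, with each barrier counted from the minimum at the reactant end of the path. The two ends of the path are separated by a reaction energy of 34.9 kcal/mol in electronic energy between the minima at the two ends of the path at M06-2X/def2-TZVP//B3LYP-D3(BJ)/def2-SVP in the gas phase. The calculation finds a barrier in electronic energy above the minimum at the reactant end of the path at M06-2X/def2-TZVP//B3LYP-D3(BJ)/def2-SVP in the gas phase that comes to 91.5 kcal/mol. Concerning this height, the blind forecast of 78.0 kcal/mol for the barrier in electronic energy above the minimum at the reactant end of the path at M06-2X/def2-TZVP//B3LYP-D3(BJ)/def2-SVP in the gas phase came out 13.5 kcal/mol too low.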